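The forecaster saw only the structures and the bonds that change, and it saw no number from the calculation. The step as drawn runs `C[C:4](=[CH2:8])[C:5](F)=[CH2:1].Brc1ccc(C[CH:3]=[O:2])cc1>>C[C:4]1=[C:5](F)[CH2:1][C@H:3](Cc2ccc(Br)cc2)[O:2][CH2:8]1`.

As drawn, from left to right, this step is a hetero-Diels-Alder reaction of a diene with a heterodienophile.

Partner A is `[CH2:8]=[C:4](C)[C:5](=[CH2:1])F`, which bears C1, C4, C5 and C8, and partner B is `[O:2]=[CH:3]Cc1ccc(Br)cc1`, which bears O2 and C3.

Which atoms meet? In the drawing, C1 and C8 are the two methylene ends of partner A, C5 bears the fluorine and C4 bears the methyl group. C3 is the aldehyde carbon and O2 is its oxygen, and a methylene links C3 to a bromine-bearing benzene ring. Two new bonds, C1-C3 and C8-O2, form and close a six-membered ring of O2, C3, C1, C5, C4 and C8. In the product C5-C4 rises to a double bond. C1-C5, C4-C8 and C3-O2 each drop to a single bond.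

How hard should this step be? The forecaster reasoned that an unactivated aliphatic aldehyde would be a weak partner. It thought the diene lacked a strong donor. It expected the loss of translational and rotational freedom to raise the free-energy barrier further. The forecaster argued that the fluorine on C5 would push electron density toward C1 and help C1 attack the carbonyl carbon. The forecaster expected the methyl group on C4 to raise the energy of the diene modestly. The forecaster guessed a single figure for the barrier from these points.

How far should each new bond have come at the saddle point? The forecaster reasoned that the carbonyl carbon would be the electrophilic site and C1 the more nucleophilic end. It expected C1-C3 to be close to bonding distance, and it expected C8-O2 to stay clearly longer. It thought oxygen would be a poorer partner for early bonding. The forecaster inferred a length for each bond on these lines.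

Where along the path should the saddle point stand? The forecaster concluded that one bond well formed and the other partly formed would place the geometry roughly midway. It judged the position central.

Now the calculation, starting with the climb. What follows is free energy (harmonic, 1 atm) at ωB97M-V/def2-TZVP on geometries from B3LYP-D3(BJ)/def2-SVP in the gas phase, with each barrier counted from the separated molecules, wherever nothing else is named. The transition state computed for this step is the exo one. The electronic climb comes out as a 17.1 kcal/mol barrier above the separated molecules, in electronic energy at B3LYP-D3(BJ)/def2-SVP in the gas phase. The cost of distorting the partners enters here: the electronic distortion energy of partner A at B3LYP-D3(BJ)/def2-SVP in the gas phase, 25.9 kcal/mol, is larger than that of partner B, 15.9 kcal/mol. Against that cost stands an electronic interaction energy of -24.6 kcal/mol between the two distorted partners at the transition state at B3LYP-D3(BJ)/def2-SVP in the gas phase.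

Next comes the free-energy barrier. With the saddle point and the minima on both sides kept as optimised at B3LYP-D3(BJ)/def2-SVP, the barrier in free energy (harmonic, 1 atm) above the separated molecules in the gas phase comes to 32.4 kcal/mol at B3LYP-D3(BJ)/def2-SVP, 31.2 kcal/mol at B3LYP-D3(BJ)/6-31G(d), 33.3 kcal/mol at PBE0-D3(BJ)/def2-TZVP, 35.3 kcal/mol at ωB97X-D/def2-SVP and 38.5 kcal/mol at ωB97M-V/def2-TZVP. The blind forecast of 31.0 kcal/mol for the barrier in free energy (harmonic, 1 atm) above the separated molecules at ωB97M-V/def2-TZVP//B3LYP-D3(BJ)/def2-SVP in the gas phase proved 7.5 kcal/mol too low. Across the whole step, the calculation arrives at a reaction energy that comes to -10.4 kcal/mol between the separate, relaxed molecules of the two sides, in free energy (harmonic, 1 atm) at ωB97M-V/def2-TZVP//B3LYP-D3(BJ)/def2-SVP in the gas phase.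

Now the lengths of the two new bonds. Along the path one finds C1-C3 measuring 1.53 Å at the product end of the path and C1-C3 measuring 2.00 Å at the transition state. The forecast of 2.05 Å for C1-C3 proved 0.05 Å too long, which counts as a hit.

The oxygen side of the ring has C8-O2 measuring 1.41 Å at the product end of the path and C8-O2 measuring 2.09 Å at the transition state. The forecast of 2.45 Å for C8-O2 proved 0.36 Å too long.

What motion carries the molecules over the saddle point? The optimised structure has a single imaginary frequency of 561i cm-1. Of the stretching of the two forming bonds in the imaginary mode, C1-C3 makes up 72%.

That leaves the place of the saddle point on the path. The bond orders are of Wiberg's kind, in the IAO basis and the charges are IAO charges, at B3LYP-D3(BJ)/def2-SVP. The two forming bonds stand at a C1-C3 bond order of 0.50 at the transition state and a C8-O2 bond order of 0.32. Within the diene frame the calculation has a C5-C4 bond order of 1.33, a C1-C5 bond order of 1.36 and a C4-C8 bond order of 1.48. The carbonyl group of partner B shows a C3-O2 bond order of 1.43. C1-C3 has covered 51% of the way to its product bond order, and C8-O2 has covered 33% of the way to its product bond order. The two forming bonds have made 42% of their change in bond order on average. The forming bonds carry a synchronicity of 0.78 at the transition state. At the transition state, C1-C3 is further along than C8-O2. Charge moves between the partners as well: partner A has given up 0.24 e of charge at the transition state, and partner B has taken up 0.24 e of charge at the transition state. Along the path the bonds change in one stage. On its place along the path, the blind forecast that the transition state would be central holds: the saddle point is central.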